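Take the structure as drawn: `COC[C:6]1=[CH:3][CH:5]=[CH:8][C@H:4]1[B:9](C)C`. The molecule is a five-membered carbon ring with two double bonds. The dimethylboryl group sits on C4, the one ring carbon that has no double bond. C4 has two ring neighbours, and they carry different groups: C8 bears a hydrogen, and C6 bears the methoxymethyl group.

What has to be known about the fork? Boron can move from C4 to either neighbour. The shift away from the group runs `COC[C:6]1=[CH:3][CH:5]=[CH:8][C@H:4]1[B:9](C)C>>COC[C:6]1=[CH:4][C@H:8]([B:9](C)C)[CH:5]=[CH:3]1`, with B9-C8 forming and B9-C4 breaking. On this path C4-C6 rises to a double bond, C5-C3 rises to a double bond, C8-C5 drops to a single bond and C3-C6 drops to a single bond. The shift onto the substituted carbon runs `COC[C:6]1=[CH:3][CH:5]=[CH:8][C@@H:4]1[B:9](C)C>>COC[C@@:6]1([B:9](C)C)[CH:3]=[CH:5][CH:8]=[CH:4]1`, with B9-C6 forming and the same B9-C4 breaking. Here C4-C8 rises to a double bond, C3-C5 rises to a double bond, C6-C3 drops to a single bond and C5-C8 drops to a single bond. The reactants drawn for the two paths are mirror images, but either enantiomer can take either path.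

What could be claimed from the drawings alone? From the structures one would expect the group on C6 to decide the matter. The forecaster reasoned that boron arriving at C6 would press its two methyls against the methoxymethyl arm. The forecaster reasoned that the product of that path would carry boryl and methoxymethyl on one carbon, out of conjugation with the diene. The forecaster judged that the ether oxygen would offer no compensation. Boron arriving at C8 should meet no such obstacle. The methoxymethyl group should stay on an alkene carbon and should stabilise the diene there. The forecaster expected that the shift away from the group would have the lower barrier, and it guessed a size for the gap.

The setting, unless another is named: electronic energy, ωB97M-V/def2-TZVP//B3LYP-D3(BJ)/def2-SVP, the gas phase, with a barrier measured from the reactant at its lowest located minimum.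

On the order of the two paths, the blind forecast that the shift away from the group path would have the lower barrier holds: the barrier in electronic energy above the reactant at its lowest located minimum at ωB97M-V/def2-TZVP//B3LYP-D3(BJ)/def2-SVP in the gas phase on the shift onto the substituted carbon path, 7.7 kcal/mol, is higher than that on the shift away from the group path, 5.2 kcal/mol.

The blind forecast of 3.0 kcal/mol for the gap by which the shift away from the group path would lie below the other, both barriers taken in electronic energy above the reactant at its lowest located minimum at ωB97M-V/def2-TZVP//B3LYP-D3(BJ)/def2-SVP in the gas phase, came out 0.5 kcal/mol too large, which counts as a hit.

What does the direct comparison of the two saddle points say? The barrier in electronic energy above the reactant at its lowest located minimum at ωB97M-V/def2-TZVP//B3LYP-D3(BJ)/def2-SVP in the gas phase of the shift away from the group path lies 2.5 kcal/mol below that of the shift onto the substituted carbon path, and the shift away from the group path is favoured over the shift onto the substituted carbon path, of the paths computed.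

Where do the two products stand? The calculation finds a reaction energy of 2.2 kcal/mol in electronic energy between the reactant and the product, each at its lowest located minimum at ωB97M-V/def2-TZVP//B3LYP-D3(BJ)/def2-SVP in the gas phase on the shift away from the group path. Beside it stands a reaction energy of 3.2 kcal/mol in electronic energy between the reactant and the product, each at its lowest located minimum at ωB97M-V/def2-TZVP//B3LYP-D3(BJ)/def2-SVP in the gas phase on the shift onto the substituted carbon path.

How does boron sit between its two carbons at each saddle point? B9-C8 at the transition state of the shift away from the group path, 1.77 Å, and B9-C4, 1.79 Å, are about the same. On the other path, B9-C6 at the transition state of the shift onto the substituted carbon path, 1.79 Å, and B9-C4, 1.80 Å, are about the same.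

Can the two saddle points be told apart by how far their bonds have come? The bond orders are of Wiberg's kind, in the IAO basis, at B3LYP-D3(BJ)/def2-SVP. The two paths are about the same in the B9-C4 distance, the mean share of their change in bond order that the two forming and breaking bonds have made and the synchronicity, all at the transition state, and the transition state is central in both paths.

One question remains for a sceptic: how do the barriers look at the level used for the geometries? The barrier in electronic energy above the reactant at its lowest located minimum at B3LYP-D3(BJ)/def2-SVP in the gas phase on the shift away from the group path, 6.4 kcal/mol, is lower than that on the shift onto the substituted carbon path, 9.2 kcal/mol.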